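Looking at `N[CH2:6][CH2:7][CH2:9][CH:4]=O`, the forecaster thought at once of a ring of four reacting atoms. Let us draw what is given. The chain runs from the amino-bearing methylene C6 through C7 and C9 to the aldehyde carbon C4. C6-C7 breaks, C9-C4 breaks, and C6-C4 forms, so we are left with `N[CH2:6][CH:4]=O` and `[CH2:9]=[CH2:7]`. The reacting atoms C6, C7, C9 and C4 make up a ring of four atoms at the transition state.

The forecaster saw no ionic escape route for an isolated molecule and reasoned that everything would have to pass through that one four-centre arrangement. It reasoned that such an arrangement should cost a great deal of energy. The forecaster thought the amino group on C6 could support the migrating carbon as its old bond stretches. It thought the carbonyl group on C4 could likewise steady whatever character builds up there. The forecaster judged that these two helpers would take something off the barrier, and it expected them to leave the height of a hard four-centre process in place. For the geometry, the forecaster expected both breaking bonds to be stretched but still holding. It expected C9-C4 to be the more stretched of the two, and it reasoned that the carbonyl group would let that cleavage advance more easily. The forecaster pictured the saddle point as central between the two ends.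

Now we go through the calculation in the same sequence, geometry to begin with. We start with the bond between C6 and C7: the optimised structures have C6-C7 at 1.53 Å at the reactant end of the path and C6-C7 at 2.29 Å at the transition state. The forecast of 2.14 Å for C6-C7 came out 0.15 Å too short, which counts as a hit. Next we ask about the bond to the aldehyde carbon, where we find C9-C4 at 1.51 Å at the reactant end of the path and C9-C4 at 1.69 Å at the transition state. For this second distance, the forecast of 2.22 Å for C9-C4 came out 0.53 Å too long. The guess that C9-C4 would be the more stretched of the two breaking bonds did not hold. The new bond shows up as C6-C4 at 1.92 Å.

How far has each bond come? A word on definitions before we answer: the charges are IAO charges and the bond orders are of Wiberg's kind, in the IAO basis, at B3LYP-D3(BJ)/def2-SVP. On that footing, C6-C7 has covered 74% of the way to its product bond order at the transition state, while C9-C4 has covered 32% of the way to its product bond order. For the forming bond, C6-C4 has covered 55% of the way to its product bond order. Across the set, on average the three forming and breaking bonds stand at 54% of their change in bond order. On where the saddle point sits, the blind forecast that the transition state would be central holds: the transition state is central.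

That leaves the height of the climb, and we need a convention for it: barriers are counted from the minimum at the reactant end of the path; unless something else is named they are given in electronic energy, in the gas phase, at ωB97M-V/def2-TZVP//B3LYP-D3(BJ)/def2-SVP. The saddle point carries a single imaginary frequency of 873i cm-1. With that settled, the barrier in electronic energy above the minimum at the reactant end of the path in the gas phase, always with the saddle point and the minima on both sides as optimised at B3LYP-D3(BJ)/def2-SVP, comes to 92.2 kcal/mol at B3LYP-D3(BJ)/def2-SVP, 92.4 kcal/mol at M06-2X/def2-TZVP and 93.5 kcal/mol at ωB97M-V/def2-TZVP. Set against that last value, the blind forecast of 67.0 kcal/mol for the barrier in electronic energy above the minimum at the reactant end of the path at ωB97M-V/def2-TZVP//B3LYP-D3(BJ)/def2-SVP in the gas phase came out 26.5 kcal/mol too low.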